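`[BH3-:4][NH3+:6].C[C:8](C)=[N:3]c1ccccc1Cl>>[BH2:4][NH2:6].C[CH:8](C)[NH:3]c1ccccc1Cl`

`[BH3-:4][NH3+:6].C[C:8](C)=[N:3]c1cccc(F)c1>>[BH2:4][NH2:6].C[CH:8](C)[NH:3]c1cccc(F)c1`

Taken from left to right as drawn, the one reaction is a transfer of two hydrogens from an amine borane to an imine and so is the other.

The single change between the two reactions lies in the aryl ring on N3: the 2-chlorophenyl member has a chlorine on the ring carbon next to the one bonded to N3, and the 3-fluorophenyl member has a fluorine with one ring carbon between it and the carbon bonded to N3. On the left-hand side of each reaction stand the amine borane, with a formal negative charge on B4 and a formal positive charge on N6, and the imine, in which C8 is double-bonded to N3. On the right-hand side stand two molecules without formal charges: one made of B4 and N6 with two hydrogens on each atom, and an amine in which N3 carries the former H6 and C8 carries the former H4. The right-hand side has two bonds that the left-hand side lacks, H6-N3 and H4-C8, and two are gone, H6-N6 and B4-H4. C8-N3 drops to a single bond. On both sides of each reaction, the changed group sits on N3, an atom whose bonds change. Each halogen stands further off, on a ring carbon bonded to no atom whose bonds change.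

At neither level is a structure relaxed again: reactants and products stand as optimised at B3LYP-D3(BJ)/def2-SVP; a reaction energy is, for both members, the difference between the separate, relaxed molecules of the two sides, left-hand side subtracted from right-hand side; lower means further towards the negative; at 1.0 kcal/mol or less apart, two reaction energies are too close to call; neither the kind of energy nor the medium changes: each number is an electronic reaction energy in the gas phase.

At B3LYP/def2-SVP the 2-chlorophenyl member shows a reaction energy of -30.4 kcal/mol, the 3-fluorophenyl member one of -29.3 kcal/mol; the two differ by 1.1 kcal/mol, with the 2-chlorophenyl member the lower.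

Taken at B3LYP-D3(BJ)/def2-SVP, the reaction energy is -30.0 kcal/mol in the 2-chlorophenyl member's case and -29.6 kcal/mol in the 3-fluorophenyl member's; with a difference of 0.4 kcal/mol no lower member is named.

The difference, the 3-fluorophenyl member's reaction energy less the 2-chlorophenyl member's, is itself a reaction energy: that of a formal exchange, the 3-fluorophenyl member's reaction run forwards and the 2-chlorophenyl member's run backwards.

Between B3LYP/def2-SVP and B3LYP-D3(BJ)/def2-SVP the shifts in reaction energy are +0.4 kcal/mol for the 2-chlorophenyl member, -0.3 kcal/mol for the 3-fluorophenyl member; the difference between the two changes by 0.7 kcal/mol, from +1.1 kcal/mol to +0.4 kcal/mol.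

Within the class (151 counted pairs from 125 reactions), the median sizes are 0.3 kcal/mol for the shift of a reaction energy and 0.2 kcal/mol for the change of a difference; in eight pairs out of ten the change stays at 0.7 kcal/mol or less; 97 pairs can be ranked at B3LYP/def2-SVP, and at B3LYP-D3(BJ)/def2-SVP the ranking is unchanged in 89, reversed in none and lost, as too close, in 8; this pair was itself counted.

In the case of one more pair from this class, the difference at B3LYP/def2-SVP is kept as the estimate at B3LYP-D3(BJ)/def2-SVP, with 0.7 kcal/mol either way covering eight cases out of ten; in 89 of the 97 ranked pairs the lower member stays the same; single reaction energies are shifted more, but less than twice as much: 0.3 kcal/mol against 0.2 kcal/mol in the median; what is measured is the change of level, not the error of either level.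

This pair's own difference changes by 0.7 kcal/mol between the two settings, within the rule's 0.7 kcal/mol; the 2-chlorophenyl member lies lower at B3LYP/def2-SVP, while at B3LYP-D3(BJ)/def2-SVP no lower member can be named.

How often such an estimate holds was counted on some computed cases of the class; for further cases it may hold less often.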